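What does the aryl radical in this molecule do, and what does it cost?

Let us begin with the drawing: `N(C(c1ccc([c:9]c1N(C[CH:5]=[CH2:8])C(Nc1c(cc(cc1C)CC)C)=O)F)=O)[C@@H](C1CCCCC1)C(=O)O>>[CH:5]1CN(C(Nc2c(cc(CC)cc2C)C)=O)c2[c:9](c(ccc2C(=O)N[C@H](C(=O)O)C2CCCCC2)F)[CH2:8]1`. C9 is the radical carbon of the aromatic ring. One ring neighbour of C9 bears fluorine, and the other bears the nitrogen that carries the allyl group. That nitrogen also carries a carbonyl group, joined through a second nitrogen to another aryl ring with two methyl groups and an ethyl group. An amide group sits on the first ring, next to the carbon that bears the allyl nitrogen. In the allyl group, a methylene stands between that nitrogen and C5, and C5 is double-bonded to the terminal methylene C8.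

The reaction is a six-membered ring closure by an aryl radical on an allyl group.

Now compare the two sides. C8-C9 forms. C8-C5 becomes a single bond, and in the product as drawn the radical centre stands on C5.

That leaves open questions. How far apart are C8 and C9 at the transition state? What has happened to the length of the double bond there? What is the barrier, and how do the two sides compare in energy?

The double bond of the allyl group appears as C8-C5 at 1.32 Å at the path's start. The saddle-point geometry then shows C8-C9 at 2.40 Å at the saddle point and C8-C5 at 1.34 Å in the transition state. The new ring shows C8-C9 at 1.51 Å in the path's last minimum and C8-C5 at 1.49 Å at the path's end.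

On to the energies. For these, the measure is gas-phase electronic energy, from the starting minimum. OrbMol v2 (a neural network potential) provided both energies and geometries.

How high is the climb? The calculation gives a barrier of 3.1 kcal/mol. And the energy balance of the whole step? It comes out with a reaction energy of -42.2 kcal/mol between the path's two minima. The path was followed from one starting conformer. The potential was trained to match ωB97M-V in def2-TZVPD.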